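In `N#Cc1cccc([C:4]#[N+:8][O-:5])c1` a 3-cyanophenyl group sits on C4, the carbon at the end of the chain C4, N8, O5. In `C[Si](C)(C)C#[N+][O-]` a trimethylsilyl group takes its place. The partner in both reactions is `[CH:2]#[C:9]OC`, with a methoxy group on C9 and a hydrogen on C2.

What do these two molecules make? For the 3-cyanophenyl member the reaction as drawn is `N#Cc1cccc([C:4]#[N+:8][O-:5])c1.CO[C:9]#[CH:2]>>CO[c:9]1[o:5][n:8][c:4](-c2cccc(C#N)c2)[cH:2]1`. C4-C2 forms and O5-C9 forms. The product as drawn holds a ring of five atoms. The group that varies stands on C4, an atom that gains a bond.

What should this change do to the barrier? From the structures one would expect the barrier to depend on how low the accepting orbital of the dipole lies. The forecaster reasoned that the 3-cyanophenyl group would pull density out of the dipole and lower that orbital. The trimethylsilyl group was thought to raise the orbitals of the dipole. The forecaster expected some lost conjugation on bending to work against the aryl group. The forecaster concluded that the 3-cyanophenyl member would have the lower barrier by a small margin.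

What follows is electronic energy at ωB97M-V/def2-TZVP on geometries from B3LYP-D3(BJ)/def2-SVP in the gas phase wherever nothing else is named, with each barrier counted from the complex of the two partners. The blind forecast that the 3-cyanophenyl member would have the lower barrier holds: the barrier in electronic energy above the complex of the two partners at ωB97M-V/def2-TZVP//B3LYP-D3(BJ)/def2-SVP in the gas phase for the trimethylsilyl member, 24.3 kcal/mol, is higher than that for the 3-cyanophenyl member, 18.6 kcal/mol. As for the size of the gap, the blind forecast of 1.5 kcal/mol for the gap by which the 3-cyanophenyl member would lie below the other, both barriers taken in electronic energy above the complex of the two partners at ωB97M-V/def2-TZVP//B3LYP-D3(BJ)/def2-SVP in the gas phase, came out 4.2 kcal/mol too small. In the calculation, the barrier in electronic energy above the complex of the two partners at ωB97M-V/def2-TZVP//B3LYP-D3(BJ)/def2-SVP in the gas phase of the 3-cyanophenyl member lies 5.7 kcal/mol below that of the trimethylsilyl member.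

The functional used for the geometries gives its own barriers. The 3-cyanophenyl member comes to a barrier of 14.6 kcal/mol in electronic energy above the complex of the two partners at B3LYP-D3(BJ)/def2-SVP in the gas phase for the 3-cyanophenyl member. The trimethylsilyl member comes to a barrier of 20.9 kcal/mol in electronic energy above the complex of the two partners at B3LYP-D3(BJ)/def2-SVP in the gas phase for the trimethylsilyl member.

How do the two transition states compare? C4-C2 comes up now, on the carbon that carries the varied group. Bond orders are Wiberg bond orders in the IAO basis, at B3LYP-D3(BJ)/def2-SVP. The two members are about the same in the C4-C2 distance, the share of its change in bond order that C4-C2 has made and the share of its change in bond order that O5-C9 has made, all at the transition state.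

O5-C9 is the other new bond, between the oxygen and the methoxy-bearing carbon. O5-C9 at the transition state of the trimethylsilyl member, 2.49 Å, is shorter than that bond at the transition state of the 3-cyanophenyl member, 2.76 Å. On the position along the path, the transition state is early in both members.

Where does the step end? The path runs to `COc1cc(-c2cccc(C#N)c2)no1` for the 3-cyanophenyl member and to `COc1cc([Si](C)(C)C)no1` for the trimethylsilyl member. The reaction energy in electronic energy between the minima at the two ends of the path at ωB97M-V/def2-TZVP//B3LYP-D3(BJ)/def2-SVP in the gas phase for the 3-cyanophenyl member, -90.9 kcal/mol, is lower than that for the trimethylsilyl member, -73.5 kcal/mol.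

Which distance at the transition state goes with the barrier in this pair?

In this pair the lower barrier in electronic energy above the complex of the two partners at ωB97M-V/def2-TZVP//B3LYP-D3(BJ)/def2-SVP in the gas phase goes with the longer O5-C9 distance at the transition state.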